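How much does the barrier of this ring closure depend on the kind of calculation, and what do I allow for on a next step of the same sort?

Let us begin with what the drawing shows in `N/[CH:7]=[C:5](N)/[CH:8]=[N:9]/O>>N[C@H:7]1[N:9](O)[CH:8]=[C:5]1N`. C7 carries an amino group and one hydrogen. Its neighbour C5 carries another amino group and no hydrogen. C8, the other neighbour of C5, carries one hydrogen, and N9 at the end of the chain carries a hydroxyl group. What is called its class here: steps of two public data sets, computed anew, whose bonds form, break and change in order between the same elements and in the same pattern as this one's.

Now read the reactant `N/[CH:7]=[C:5](N)/[CH:8]=[N:9]/O` slowly along its chain of four atoms. C7 is double-bonded to C5, C5 is single-bonded to C8, and C8 is double-bonded to N9. It is an open-chain molecule with two double bonds joined through one single bond, one between two carbons and one between carbon and nitrogen. The nitrogen end, with its hydroxyl group, is an oxime. C7 and N9 are the two ends of the chain, and nothing links them in the reactant.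

In the step those two ends join. C7-N9 forms, and it is the one new bond. C5-C7 drops to a single bond, C8-N9 drops to a single bond, and C5-C8 rises to a double bond. At the saddle point the reacting atoms form a ring of four atoms.

What is new in the product `N[C:5]1=[CH:8][N:9](O)[C@@H:7]1N` is a four-membered ring of C7, C5, C8 and N9. C7 now bears its amino group and its hydrogen and is a stereocentre as drawn, N9 is a ring nitrogen with its hydroxyl group, and C5 bears its amino group on the ring double bond.

Both barriers are electronic energies in the gas phase, counted from the minimum at the reactant end of the path, on geometries from B3LYP-D3(BJ)/def2-SVP. Between M06-2X/def2-TZVP and ωB97M-V/def2-TZVP this step's barrier moves by -1.5 kcal/mol: from 34.5 kcal/mol to 33.0 kcal/mol. In its class, 261 steps computed alike, the same change comes to -1.6 kcal/mol in the median and to between -2.2 kcal/mol and -1.2 kcal/mol in eight of ten: this step lies inside that span. A next step of this class computed alike: its barrier at M06-2X/def2-TZVP plus the class's median, give or take 0.6 kcal/mol, is what to expect at ωB97M-V/def2-TZVP: it held in eight of ten or more of these steps. This step's own sum, 32.9 kcal/mol, misses its barrier at ωB97M-V/def2-TZVP by 0.1 kcal/mol: within the allowance; taken as it is, the barrier at M06-2X/def2-TZVP misses that at ωB97M-V/def2-TZVP by 1.5 kcal/mol; this step is one of the 261 steps counted.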